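`[CH:4]#[N+:1][NH-:8].CC(=O)N(C)[CH:5]=[CH2:2]`

Which bonds have to be made and broken among the labelled atoms C4, N1, N8, C5 and C2 in the step `[CH:4]#[N+:1][NH-:8].CC(=O)N(C)[CH:5]=[CH2:2]>>CC(=O)N(C)[C@H:5]1[CH:4]=[N:1][NH:8][CH2:2]1`, and what does each of these atoms carry?

The step drawn here, read from left to right, is a 1,3-dipolar cycloaddition of a nitrile imine to an alkene.

Two bonds have to be made: C4-C5 forms, and N8-C2 forms. The remaining drawn changes are changes of bond order. C5-C2 drops to a single bond, and C4-N1, drawn as a triple bond in the reactant, stands as a double bond in the product. Nothing is cleaved in the drawn step, so both starting molecules stay whole within the product.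

The first molecule is a chain of three heavy atoms, C4, N1 and N8. C4 is its carbon end and bears one hydrogen. N1 is the central atom; it bears the formal positive charge and carries no hydrogen. N8 is the nitrogen end and bears the formal negative charge and one hydrogen. N1 and N8 are joined by a single bond, and the product draws them joined by a single bond too.

The second molecule is an alkene whose two carbons are C5 and C2. C2 is a methylene end with two hydrogens. C5 bears one hydrogen and the amide nitrogen, and that nitrogen carries a methyl group and an acetyl group. These two groups keep all their bonds as drawn.

The two molecules join with the substituted carbon C5 on the carbon end C4, and the methylene carbon C2 on the nitrogen end N8. What is new in the product is a neutral five-membered ring of C5, C4, N1, N8 and C2, with a carbon-nitrogen double bond between C4 and N1, and a ring methylene at C2. C5 is drawn as a stereocentre and bears the amide nitrogen.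

B3LYP-D3(BJ)/def2-SVP for energies, geometries and harmonic frequencies alike, ideal gases at 298.15 K and 1 atm each; in this class two molecules meet at the saddle point, and barriers count from the separated molecules.

A Gibbs free energy of activation adds to the electronic barrier the changes in zero-point energy, thermal enthalpy and, times minus the temperature, entropy.

8.4 kcal/mol in electronic energy, 21.3 kcal/mol in free energy: a correction of +12.9 kcal/mol.

The entropy term alone comes to +12.2 kcal/mol: at the saddle point two molecules move as one unit, and free motion has turned into vibration.

Over 176 counted reactions of the class: a median of +13.2 kcal/mol, +12.5 kcal/mol to +14.3 kcal/mol for four in five; here it lies inside that range.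

For a further reaction of the class: its electronic barrier plus 13.2 kcal/mol, margin 1.1 kcal/mol: enough in at least four of five counted reactions.

Here: 21.6 kcal/mol by the sum, 21.3 kcal/mol by the calculation: 0.3 kcal/mol apart, inside the margin.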